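Begin at the reactant end of the path, before any bond has started to change, and trust only what is drawn: `[BH3-:7][NH3+:1].C[C@@H](CC#N)[CH:8]=[O:9]>>[BH2:7][NH2:1].C[C@@H](CC#N)[CH2:8][OH:9]`. The step drawn here, read from left to right, is a transfer of two hydrogens from an amine borane to a carbonyl group.

Read the left partner atom by atom. Boron B7 carries a negative formal charge and three hydrogens, one of them H7. Nitrogen N1 carries a positive formal charge and three hydrogens, one of them H1. B7 and N1 are bonded to each other. In the right partner, C8 bears one hydrogen and is double-bonded to O9, and it is joined to a carbon that holds a methyl group and a methylene group with the cyano group on it. Two bonds form, H1-O9 and H7-C8. Two break, H1-N1 and B7-H7. C8-O9 drops to a single bond. A drawing of the two ends is silent on the stretch between them, and that stretch is what needs checking.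

Each bond is followed here by its length and its order. The bond orders are of Wiberg's kind, in the IAO basis. The level is B3LYP-D3(BJ)/def2-SVP in the gas phase and the energies are given in electronic energy, unless something else is named; a barrier is counted from the complex of the two partners. H1 and H7 are the atoms to watch. How far do they stand from O9 and C8 at a point on the climb? 24% into the stretch of the path in which the bonds change, the electronic energy at B3LYP-D3(BJ)/def2-SVP in the gas phase stands at 5.5 kcal/mol above the complex of the two partners; H1-O9 is 1.65 Å long (bond order 0.12), H7-C8 is 1.69 Å long (0.18), H1-N1 is 1.05 Å long (0.78), B7-H7 is 1.25 Å long (0.76).

Now the top of the path, which has to be located. Where does the transition state lie? The transition state lies at 44% of the stretch of the path in which the bonds change. And how high is that saddle? The calculation gives a barrier in electronic energy above the complex of the two partners at B3LYP-D3(BJ)/def2-SVP in the gas phase that comes to 8.2 kcal/mol. Beside it stands a barrier in electronic energy above the complex of the two partners at ωB97M-V/def2-TZVP//B3LYP-D3(BJ)/def2-SVP in the gas phase that comes to 11.7 kcal/mol. How much of the change in the four bonds is spent there? The four forming and breaking bonds have made 39% of their change in bond order at the transition state, on average: by that measure (under 40% early, over 60% late) it is early; where it lies on the way, in per cent of the stretch, is another measure.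

Now H1 alone, between N1 and O9. Does it let go of N1 and only then reach O9, or do H1-N1 and H1-O9 move as a pair? Along the path H1-O9 and H1-N1 change together. Along the path the bonds change in one stage. Which is further on at the saddle, H7-C8 or H1-O9? At the transition state, H7-C8 is further along than H1-O9. And does B7-H7 keep pace with H7-C8 there? B7-H7 and H7-C8 are about equally far along at the transition state.

How much is left of H1-N1 and B7-H7 further along the path? 97% into the stretch of the path in which the bonds change, the electronic energy at B3LYP-D3(BJ)/def2-SVP in the gas phase stands at 11.7 kcal/mol below the complex of the two partners; H1-O9 is 0.98 Å long (bond order 0.78), H7-C8 is 1.11 Å long (0.89), H1-N1 is 1.84 Å long (0.09), B7-H7 is 1.94 Å long (0.06). In the calculation, the point at 97% of that stretch is not the path's end: its energy stands 6.0 kcal/mol above the minimum at the product end of the path. For the step as drawn, the computed result is a reaction energy of -17.7 kcal/mol in electronic energy between the minima at the two ends of the path at B3LYP-D3(BJ)/def2-SVP in the gas phase.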